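Two partners stand at the start. In `[CH:4]#[N+:1][CH2-:7]` the carbon C4 carries one hydrogen and a triple bond to N1, the nitrogen with the formal positive charge. On the far side of N1 sits C7, a methylene end with the formal negative charge. These three heavy atoms are the whole molecule.

In `COC[N:5]=[C:9](C)C` the reacting atoms are the two ends of a double bond. N5 carries a methoxymethyl group, whose methylene stands between N5 and the ether oxygen. C9, at the other end of the double bond, carries two methyl groups and no hydrogen.

The whole step is drawn as `[CH:4]#[N+:1][CH2-:7].COC[N:5]=[C:9](C)C>>COC[N:5]1[CH2:7][N:1]=[CH:4][C:9]1(C)C`. The step drawn here, read from left to right, is a 1,3-dipolar cycloaddition of a nitrile ylide to an imine. C4 and C7, the two carbons on either side of N1, each take a new bond, one to C9 and one to N5. C4-C9 and C7-N5 are the new bonds, and C9-N5 drops to a single bond. N1 takes neither of the new bonds and stands in the ring between C4 and C7. The product `COCN1CN=CC1(C)C` holds a five-membered ring. Its two methyl groups and its methoxymethyl group stand on neighbouring ring atoms.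

The level is B3LYP-D3(BJ)/def2-SVP in the gas phase and the energies are given in electronic energy, unless something else is named; a barrier is counted from the complex of the two partners. The bond orders are of Wiberg's kind, in the IAO basis and the charges are IAO charges.

How far apart do C4 and C9 stand, and C7 and N5, at the near end of the stretch in which the bonds change? At 1% of the stretch of the path in which the bonds change the electronic energy at B3LYP-D3(BJ)/def2-SVP in the gas phase is 5.7 kcal/mol above the complex of the two partners, with C4-C9 at 2.69 Å (bond order 0.06), C7-N5 at 2.63 Å (0.05).

Where on this stretch does the transition state lie? The transition state lies at 36% of the stretch of the path in which the bonds change.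

How high is the transition state? The calculation gives an 11.7 kcal/mol barrier in electronic energy above the complex of the two partners at B3LYP-D3(BJ)/def2-SVP in the gas phase. Beside it stands a 12.8 kcal/mol barrier in electronic energy above the complex of the two partners at ωB97M-V/def2-TZVP//B3LYP-D3(BJ)/def2-SVP in the gas phase.

How far have the bond changes come at the transition state? Judged by how far the bond changes have come at the transition state, 27% on average (under 40% early, over 60% late), the transition state is early; the per cent of the stretch says where it lies on the way, which is another measure. The path runs in one stage.

Past the transition state, how long are C4-C9 and C7-N5, and what bond orders do they carry? At 50% of the stretch of the path in which the bonds change the electronic energy at B3LYP-D3(BJ)/def2-SVP in the gas phase is 8.8 kcal/mol above the complex of the two partners, with C4-C9 at 2.15 Å (bond order 0.47), C7-N5 at 2.14 Å (0.44). At 50% of that stretch the path is not yet at its end: the energy there lies 61.2 kcal/mol above the minimum at the product end of the path. The calculation finds a reaction energy of -52.4 kcal/mol in electronic energy between the minima at the two ends of the path at B3LYP-D3(BJ)/def2-SVP in the gas phase.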